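`C=C/[CH:8]=[N+:5](\C)[CH2-:3].c1cc(C[C:2]#[CH:4])co1`

The ring of atoms in which the bonds change has five members: C8, N5 and C3 from one partner, C2 and C4 from the other. The reaction as drawn is `C=C/[CH:8]=[N+:5](\C)[CH2-:3].c1cc(C[C:2]#[CH:4])co1>>C=C[C@H:8]1[N:5](C)[CH2:3][C:2](Cc2ccoc2)=[CH:4]1`. The step drawn here, read from left to right, is a 1,3-dipolar cycloaddition of an azomethine ylide to an alkyne.

Take the partners one at a time. In `C=C/[CH:8]=[N+:5](\C)[CH2-:3]`, N5 is drawn with a formal positive charge and is bonded to three carbons: C8, C3 and a methyl carbon. C3 is a methylene end with a formal negative charge. C8 is joined to N5 by a double bond and carries the vinyl group. In `c1cc(C[C:2]#[CH:4])co1`, the reacting atoms are C2 and C4, joined by a triple bond. C4 is the terminal carbon and bears a hydrogen; C2 bears a methylene group that leads to a furan ring. The vinyl group and the furan ring hold no bond that changes as drawn.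

Two bonds form, C8-C4 and C3-C2, and they close the ring of `C=C[C@@H:8]1[CH:4]=[C:2](Cc2ccoc2)[CH2:3][N:5]1C`, in which N5 is neutral and keeps its methyl group. C8-N5 drops to a single bond. In that drawn structure C8 is a ring carbon with the vinyl group still on it, C4 and C2 are joined by a double bond, and C2 keeps the methylene group that leads to the furan ring.

The path needs a convention for its numbers. What follows is electronic energy at B3LYP-D3(BJ)/def2-SVP in the gas phase, with each barrier counted from the complex of the two partners, wherever nothing else is named. Likewise, by bond order is meant the Wiberg bond order in the IAO basis, by charge the IAO charge.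

With C8, C4, C3 and C2 in view, the calculation finds that at 25% of the stretch of the path in which the bonds change, the electronic energy at B3LYP-D3(BJ)/def2-SVP in the gas phase is 5.7 kcal/mol above the complex of the two partners, with C8-C4 at 2.51 Å (bond order 0.17), C3-C2 at 2.43 Å (0.20).

Where does the transition state lie? The transition state comes at 28% of the stretch of the path in which the bonds change.

How high does it stand? The climb to it comes to a barrier of 5.8 kcal/mol at B3LYP-D3(BJ)/def2-SVP in the gas phase, in electronic energy, above the complex of the two partners. Beside it stands a barrier of 6.5 kcal/mol at ωB97M-V/def2-TZVP//B3LYP-D3(BJ)/def2-SVP in the gas phase, in electronic energy, above the complex of the two partners.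

How far have the bond changes come there? Judged by how far the bond changes have come at the transition state, 21% on average (under 40% early, over 60% late), the transition state is early; the per cent of the stretch says where it lies on the way, which is another measure.

Along the path the bonds change in one stage.

Turn again to C8-C4 and C3-C2, the two bonds that form. At 50% of the stretch of the path in which the bonds change, the electronic energy at B3LYP-D3(BJ)/def2-SVP in the gas phase is 1.8 kcal/mol below the complex of the two partners, with C8-C4 at 2.24 Å (bond order 0.47), C3-C2 at 2.07 Å (0.57).

The point at 50% of that stretch is not the path's end: its energy stands 67.2 kcal/mol above the minimum at the product end of the path. The step as a whole carries a reaction energy of -69.0 kcal/mol at B3LYP-D3(BJ)/def2-SVP in the gas phase, in electronic energy, between the minima at the two ends of the path.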